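`[Pd:6]<-1([Br:3])(<-[C:4]2N(CCN2c2c(cc(C)cc2C)C)c2c(C)cc(C)cc2C)(<-[CH:5](=[CH2:1]1)C(=O)OC)[c:2]1ccc2c(n(cc2[C@@H]2CCN=C(N)N2)C)c1`

The organic partner is methyl acrylate, bonded to palladium through C5 and C1, and beside it Pd6 carries C2 of a methylated indole that bears a cyclic guanidine ring: `[Pd:6]<-1([Br:3])(<-[C:4]2N(CCN2c2c(cc(C)cc2C)C)c2c(C)cc(C)cc2C)(<-[CH:5](=[CH2:1]1)C(=O)OC)[c:2]1ccc2c(n(cc2[C@@H]2CCN=C(N)N2)C)c1>>[Pd:6]1([Br:3])(<-[c:2]2([CH2:1][C@H:5]1C(=O)OC)cc1c(c(cn1C)[C@H]1NC(N)=NCC1)cc2)<-[C:4]1N(c2c(cc(C)cc2C)C)CCN1c1c(C)cc(C)cc1C`. What happens here is the shift of an aryl carbon from palladium to a bound alkene. The ester sits on C5, and C1 is the terminal methylene carbon. An arrow shows a ligand atom that lends electrons to the metal, and arrows from neighbouring carbons stand for one side-on hold. The neural network potential OrbMol v2 yielded geometries and energies. At the start Pd6 bears a dimesityl imidazolidinylidene carbene and bromide. In the drawing C2-C1 forms while Pd6-C1 breaks, Pd6-C2 loosens, C5-C1 drops from a double to a single bond and Pd6-C5 turns from an arrow into a single bond. In the product drawing C1 links C2 to C5, and C5 carries both the ester and Pd6.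

The drawing leaves several matters open. Which groups stand across the metal from one another? At the start C2 stands across Pd6 from Br3, at the end C5 from C4, and no rearranged form was computed. Where does the alkene lie before the step begins? The alkene starts near the plane of the other ligands, so no turn from an upright form is in the barrier. Does C2 leave the metal altogether? C2 stays on Pd6 at the end in a looser hold, drawn as an arrow.

How far must the new bond travel? In the starting form C2-C1 is 2.70 Å, at the top of the barrier 1.95 Å, in the final form 1.53 Å. What happens to the old contacts of the two carbons with the metal? Pd6-C2 is 2.02 Å in the starting form and 2.11 Å at the top of the barrier. Pd6-C1 is 2.34 Å in the starting form, 2.31 Å at the top of the barrier and 2.69 Å in the final form. What becomes of the alkene unit itself? C5-C1 is 1.35 Å in the starting form, 1.43 Å at the top of the barrier and 1.51 Å in the final form. How does C5 settle on the metal? Pd6-C5 passes from 2.12 Å at the top of the barrier to 2.06 Å in the final form. What happens to the angle at palladium that spans the aryl carbon and C5? The angle C2-Pd6-C5 runs from 107° in the starting form to 87° at the top of the barrier. Do the bromide and the carbene take part in the motion? Pd6-Br3 measures 2.49 Å at the top of the barrier, against 2.56 Å in the starting form and 2.44 Å in the final form. Pd6-C4 is 2.01 Å in the starting form, 2.05 Å at the top of the barrier and 2.11 Å in the final form.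

OrbMol v2 approximates ωB97M-V/def2-TZVPD, and a small network taught at that level on like steps corrected the electronic energies. What, then, does the step demand, and where does it end? Barriers are counted from the starting minimum, in gas-phase electronic energy. The step has an 11.4 kcal/mol barrier. The path began from a single initial conformer. Counted from the start, the final form is 2.8 kcal/mol lower, and the final form needs 14.2 kcal/mol for the reverse step. Only this one step of the cycle was calculated.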